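`C[N+:9](=[CH2:5])[CH2-:1].OC[C:4]#[CH:8]`

Let us start with what is on the board. Two alkynes meet the same ylide, `[CH2:5]=[N+:9]([CH2-:1])C`, and the group that varies stands on C4, the alkyne carbon that bonds to C1. The other alkyne carbon, C8, carries a hydrogen and bonds to C5. As drawn in `C[N+:9](=[CH2:5])[CH2-:1].OC[C:4]#[CH:8]>>C[N:9]1[CH2:5][CH:8]=[C:4](CO)[CH2:1]1`, C4 bears a hydroxymethyl group, attached through its methylene carbon. As drawn in `C[N+:9](=[CH2:5])[CH2-:1].CO[C:4]#[CH:8]>>CO[C:4]1=[CH:8][CH2:5][N:9](C)[CH2:1]1`, C4 bears a methoxy group, with the oxygen bonded straight to C4. So the change sits on an atom that gains a bond. Two bonds form, C1-C4 and C5-C8, and a ring of five atoms closes through N9.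

What can we say from the structures alone? The forecaster reasoned that the methylene would keep the hydroxymethyl group out of conjugation with the triple bond. The forecaster expected the oxygen of the methoxy group to push electron density into the triple bond and onto C8. Against a dipole with a high filled orbital, that donation should widen the frontier gap and should disfavour negative charge building at C4. The forecaster expected the hydroxymethyl alkyne to have the lower barrier and expected a gap of definite size between the two.

Energies are given in electronic energy at ωB97M-V/def2-TZVP//B3LYP-D3(BJ)/def2-SVP in the gas phase and a barrier is counted from the separated molecules, unless something else is named. The blind forecast that the hydroxymethyl member would have the lower barrier holds: the barrier in electronic energy above the separated molecules at ωB97M-V/def2-TZVP//B3LYP-D3(BJ)/def2-SVP in the gas phase for the hydroxymethyl member, -2.4 kcal/mol, is lower than that for the methoxy member, -0.7 kcal/mol. On the size of the gap, the blind forecast of 3.0 kcal/mol for the gap by which the hydroxymethyl member would lie below the other, both barriers taken in electronic energy above the separated molecules at ωB97M-V/def2-TZVP//B3LYP-D3(BJ)/def2-SVP in the gas phase, came out 1.3 kcal/mol too large, which counts as a hit. Between our two members, the barrier in electronic energy above the separated molecules at ωB97M-V/def2-TZVP//B3LYP-D3(BJ)/def2-SVP in the gas phase of the hydroxymethyl member lies 1.7 kcal/mol below that of the methoxy member.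

Now we go to the transition states, one bond at a time. The bond orders are of Wiberg's kind, in the IAO basis and the charges are IAO charges, at B3LYP-D3(BJ)/def2-SVP. The group stands on C4. The next bond for us to ask about is C1-C4. Side by side, C1-C4 at the transition state of the hydroxymethyl member, 2.57 Å, is longer than that bond at the transition state of the methoxy member, 2.49 Å. Then we turn to C5-C8, at the alkyne carbon with the hydrogen, where C5-C8 at the transition state of the methoxy member, 2.78 Å, is longer than that bond at the transition state of the hydroxymethyl member, 2.56 Å.

Within the methoxy member, C5-C8 at the transition state of the methoxy member, 2.78 Å, is longer than C1-C4, 2.49 Å. Within the hydroxymethyl member, C5-C8 at the transition state of the hydroxymethyl member, 2.56 Å, and C1-C4, 2.57 Å, are about the same. In terms of progress, C1-C4 and C5-C8 are about equally far along at the transition state of the methoxy member, and at the transition state of the hydroxymethyl member, C5-C8 and C1-C4 are about equally far along. As for the place on the path, the transition state is early in both members.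

Let us look at the alkyne carbons. On the atom that carries the group, the charge on C4 at the transition state of the hydroxymethyl member, -0.09 e, is more negative than that at the transition state of the methoxy member, 0.12 e. At its neighbour, the charge on C8 at the transition state of the hydroxymethyl member, -0.26 e, is more positive than that at the transition state of the methoxy member, -0.37 e. On the ylide side, the two members are about the same in the charge on C5 and the charge on C1, all at the transition state.

We still have the end of the step to look at. Here the reaction energy in electronic energy between the separate, relaxed molecules of the two sides at ωB97M-V/def2-TZVP//B3LYP-D3(BJ)/def2-SVP in the gas phase for the hydroxymethyl member, -88.8 kcal/mol, is higher than that for the methoxy member, -97.9 kcal/mol.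

Which distance at the transition state goes with the barrier in this pair?

In this pair the lower barrier in electronic energy above the separated molecules at ωB97M-V/def2-TZVP//B3LYP-D3(BJ)/def2-SVP in the gas phase goes with the shorter C5-C8 distance at the transition state.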